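The forecaster's first thought on seeing the structures was that a great deal of energy should come free. The step in question is `C[C:8](C)=[N+:9]=[N-:2].c1cncc(C[C:1]#[CH:4])c1>>C[C:8]1(C)[N:9]=[N:2][CH:4]=[C:1]1Cc1cccnc1`. The step drawn here, read from left to right, is a 1,3-dipolar cycloaddition of a diazo compound to an alkyne. Partner A is `C[C:8](C)=[N+:9]=[N-:2]`, which bears N2, C8 and N9, and partner B is `[CH:4]#[C:1]Cc1cccnc1`, which bears C1 and C4.

What can be read off the drawing before anything else? C8 carries two methyl groups, and N9 stands between C8 and N2. C4 is the terminal carbon of the triple bond, and C1 carries a methylene group that leads to a pyridine ring. The bonds C8-C1 and N2-C4 must form, and a ring of five atoms closes. C8-N9 drops to a single bond, and the triple bond C1-C4 becomes a double bond.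

What has to be known beyond the drawing? Three things: how high the barrier stands, how long the forming bonds are at the transition state, and where on the path that state lies.

The forecaster reasoned that the two methyl groups should push electron density onto C8. It expected that carbon to be the nucleophilic end of the dipole, and it expected C8-C1 to be the shorter forming bond at the transition state, with N2-C4 lagging. The forecaster judged the alkyne essentially unactivated, with only a weak inductive pull from the pyridylmethyl group. It expected a real but small gap between the two lengths for that reason. The methyl groups and the substituent on C1 should meet in the forming C8-C1 bond and stretch it a little, and the electron-rich dipole should make up for that. For the barrier, the forecaster reasoned that the nucleophilic dipole should bring it down slightly, and that the same meeting of groups should push it up slightly. It expected a strongly exothermic step to have an early transition state, with both forming bonds still long.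

Each of these claims needs its number, and the height of the climb comes first. Energies are given in electronic energy at ωB97M-V/def2-TZVP//B3LYP-D3(BJ)/def2-SVP in the gas phase and a barrier is counted from the separated molecules, unless something else is named. Level after level on the same structures (the saddle point and the minima on both sides, from B3LYP-D3(BJ)/def2-SVP), the barrier in electronic energy above the separated molecules in the gas phase reads 9.3 kcal/mol at B3LYP-D3(BJ)/def2-SVP, 12.2 kcal/mol at M06-2X/6-311+G(d,p), 10.9 kcal/mol at PBE0-D3(BJ)/def2-TZVP, 14.6 kcal/mol at ωB97X-D/def2-TZVP and 12.7 kcal/mol at ωB97M-V/def2-TZVP. The blind forecast of 15.0 kcal/mol for the barrier in electronic energy above the separated molecules at ωB97M-V/def2-TZVP//B3LYP-D3(BJ)/def2-SVP in the gas phase turned out 2.3 kcal/mol too high.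

How much energy separates the two ends of the step? Between the two sides lies a reaction energy of -60.9 kcal/mol at ωB97M-V/def2-TZVP//B3LYP-D3(BJ)/def2-SVP in the gas phase, in electronic energy, between the separate, relaxed molecules of the two sides.

What does the saddle point ask of each partner? The electronic distortion energy of partner A at B3LYP-D3(BJ)/def2-SVP in the gas phase, 15.6 kcal/mol, is larger than that of partner B, 10.8 kcal/mol. Opposite that cost stands an electronic interaction energy of -17.2 kcal/mol between the two distorted partners at the transition state at B3LYP-D3(BJ)/def2-SVP in the gas phase.

Now the geometry, one forming bond at a time. The optimised saddle point has C8-C1 measuring 2.32 Å at the transition state. The forecast of 2.30 Å for C8-C1 turned out 0.02 Å too short, which counts as a hit. The bond on the nitrogen side of the ring comes next, with N2-C4 measuring 2.27 Å. The forecast of 2.42 Å for N2-C4 turned out 0.15 Å too long, which counts as a hit. For scale, the finished ring has C8-C1 measuring 1.51 Å at the product end of the path and N2-C4 measuring 1.43 Å.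

A length alone is one ruler, and a sceptic wants a second. Charges are IAO charges and bond orders are Wiberg bond orders in the IAO basis, at B3LYP-D3(BJ)/def2-SVP. Does charge pass between the molecules on the way up? Partner A has given up 0.12 e of charge at the transition state, and partner B has taken up 0.12 e of charge at the transition state. What of the bonds that were there from the start? The saddle point has C8-N9 with a bond order of 1.28 at the transition state, C1-C4 with a bond order of 2.57 and N9-N2 with a bond order of 2.27.

That leaves the last question, the place of the saddle point on the path. The bond order of C8-C1 at the transition state, 0.27, and that of N2-C4, 0.27, are about the same. C8-C1 has made 28% of its change in bond order at the transition state, and N2-C4 has made 24% of its change in bond order. The two forming bonds have made 26% of their change in bond order on average. The structure also has a synchronicity of 0.93 at the transition state. Along the path the bonds change in one stage. The blind forecast that the transition state would be early holds: this is an early transition state.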